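The bonds that have to be made and broken are named by the atom labels of `[H]/[N:3]=[CH:2]/CC(=C)[CH:6]([NH2:1])[CH2:5]C>>[H]/[N:1]=[CH:6]/C(=C)C[CH:2]([NH2:3])[CH2:5]C`. The bonds that change in this step: a carbon-carbon bond forms, a hydrogen-nitrogen bond forms, a carbon-carbon bond breaks, a hydrogen-nitrogen bond breaks, a carbon-nitrogen single bond becomes a double bond and a carbon-nitrogen double bond becomes a single bond; the members of its class, steps that start from one molecule, drawn from two public data sets and recomputed here, share this pattern. The class takes in which changing bonds share an atom and leaves out all else in a structure; in size the members go up to 10 non-hydrogen atoms. The reactant is an open chain with two nitrogen functions. N3 is the nitrogen of an imine: it bears one hydrogen and is doubly bonded to C2, and C2 bears one hydrogen and a methylene carbon. That methylene carbon is joined to an unlabelled alkene carbon carrying a terminal methylene group. The same alkene carbon is joined to C6, which bears one hydrogen, the amino group of N1 and the ethyl group whose methylene carbon is C5. H1 is one of the two hydrogens on N1. C2-C5 forms and C5-C6 breaks; N3-H1 forms and N1-H1 breaks. C6-N1 rises to a double bond and C2-N3 drops to a single bond. At the saddle point the reacting atoms C2, C5, C6, N1, H1 and N3 form a ring of six atoms. In the product, C2 bears the ethyl group and the amino group of N3 with the former H1, and N1, with one hydrogen, is the imine nitrogen on C6. One level throughout, B3LYP-D3(BJ)/def2-SVP, gas phase, geometries and harmonic frequencies included; in this class one molecule passes through the saddle point; each barrier is taken from the minimum at the reactant end of the path. Vibrations keep half a quantum each even at absolute zero: the zero-point energy; its change on the way to the saddle point goes into the barrier. This step's barrier: 64.5 kcal/mol in electronic energy, 60.3 kcal/mol with zero-point energy; the correction is -4.2 kcal/mol. Four in five of 39 counted steps of the class show a correction from -4.8 kcal/mol to -2.6 kcal/mol, median -3.5 kcal/mol; this step's correction lies inside that range. To estimate a further step of this class, take 3.5 kcal/mol off its electronic barrier and expect to be within 1.3 kcal/mol, as for at least four in five counted steps. 64.5 kcal/mol less 3.5 kcal/mol leaves 61.0 kcal/mol; computed: 60.3 kcal/mol; the gap, 0.7 kcal/mol, lies inside the margin. This step's electronic barrier is better taken from ωB97M-V/def2-TZVP, which on the same geometries gives 77.0 kcal/mol.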